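A: The groups around the reacting atoms can be read off the drawing: `C[C@@:6](Oc1ccccc1)([NH2+:2][C@H]1C[C@@H](N)[C@@H](C(=O)N2CCC[C@@H]2C(N)=O)C[C@@H]1O)[O-:3].c1cc[nH:9][c:8](=[O:7])c1>>C[C@@:6](Oc1ccccc1)([NH:2][C@H]1C[C@@H](N)[C@@H](C(=O)N2CCC[C@@H]2C(N)=O)C[C@@H]1O)[OH:3].c1cc[n:9][c:8]([OH:7])c1`. C6 of the substrate carries a methyl group, a phenoxy group, the negatively charged O3 and the positively charged N2, and N2 bears H2. The carbocycle in the substrate has six ring atoms, with a hydroxyl group, a primary amino group and an amide carbonyl on three of its carbons. The pyridone is a six-membered ring in which N9 bears H9 and is bonded to C8, and C8 carries O7.

B: Which bonds have to change?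

A: O3-H9 and H2-O7 form; N2-H2 and N9-H9 break. In the products N2 is a neutral nitrogen, O3 is a hydroxyl oxygen, O7 is a hydroxyl oxygen on C8, and N9 bears no hydrogen.

A: As drawn, the step is a proton relay through 2-pyridone which converts a zwitterionic tetrahedral adduct into the neutral form.

B: What would one expect from the structures alone?

A: The forecaster reasoned that the charge-separated adduct would have nothing to stabilise it. It expected neutralising the charges to be strongly downhill, with a slight ridge as the barrier.

B: And the two breaking bonds?

A: The forecaster judged removing the pyridone's nitrogen proton to be more accessible than protonating its carbonyl first. It expected N9-H9 to be substantially stretched at the saddle point. N2-H2 should stretch less, and the increasingly basic O7 should lengthen it all the same.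

B: What lengths do those two bonds have in the reactant?

A: The optimised structures give N2-H2 at 1.04 Å at the path's reactant end and an N9-H9 distance of 1.05 Å at the reactant end of the path.

B: And at the transition state?

A: The optimised saddle point has O3-H9 of length 1.16 Å and H2-O7 at 1.55 Å and N2-H2 at 1.09 Å and N9-H9 at 1.34 Å in the transition structure. The guess of 1.12 Å for N2-H2 ended up 0.03 Å too long. On the pyridone side, the forecast of 1.30 Å for N9-H9 turned out 0.04 Å too short.

B: And the two new bonds in the products?

A: They appear with O3-H9 measuring 0.99 Å at the product end of the path and an H2-O7 distance of 1.00 Å in the path's last minimum.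

B: What about the bonding at the saddle point?

A: Here the Wiberg bond orders are those of GFN2-xTB. For the two forming bonds the calculation gives O3-H9 with a bond order of 0.50 in the transition state and H2-O7 with a bond order of 0.16. The two breaking bonds come with N2-H2 with a bond order of 0.72 and N9-H9 with a bond order of 0.37. Two further bonds belong in the same picture, C6-O3 with a bond order of 1.16 and O7-C8 with a bond order of 1.39.

B: What is the barrier?

A: The source of both energies and geometries is OrbMol v2, a neural network potential. Energies are gas-phase free energy (Grimme's treatment of low modes, 298 K, 1 atm), counted from the reactant-side minimum, unless said otherwise; at the start of the path the molecules lie together as one complex. This step has a 1.1 kcal/mol barrier. The blind forecast of 2.0 kcal/mol for the barrier was 0.9 kcal/mol too high. The path began from a single starting conformer.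

B: And the balance between the two sides?

A: The step closes with a -2.7 kcal/mol reaction energy between the path's two minima, the products lying together as one complex. The potential mimics ωB97M-V in def2-TZVPD. The energy of the saddle point was lowered by three tenths of a kcal/mol, to match DFT on similar steps.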